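`C/C(c1ccccn1)=[C:8]1\[CH2:7][C:4](=O)[O:6]1>>CC(c1ccccn1)=[C:8]=[CH2:7].O=[C:4]=[O:6]`

`CCC/C(C)=[C:8]1/[CH2:7][C:4](=O)[O:6]1>>CCCC(C)=[C:8]=[CH2:7].O=[C:4]=[O:6]`

As drawn, from left to right, either reaction is a loss of carbon dioxide from a 4-alkylidene beta-lactone to an allene.

One group is swapped between the two structures: the 2-pyridyl member carries a pyridine ring, joined through the carbon next to its nitrogen, where the propyl member carries a straight chain of three carbons. Each molecule has a four-membered ring made of C8, C7, C4 and O6. C4 is the carbonyl carbon of a cyclic ester, bonded to the ring oxygen O6 and to the methylene carbon C7, and C8 closes the ring between C7 and O6. Outside the ring, C8 is double-bonded to an unlabelled alkene carbon that bears a methyl group and the swapped group. This alkene carbon stands next to C8, an atom that loses a bond, and the swapped group stands on the alkene carbon, one atom beyond C8. In both reactions C7-C4 breaks and O6-C8 breaks. C7-C8 rises to a double bond, and C4-O6 rises to a double bond. The products are carbon dioxide, built from C4, O6 and the carbonyl oxygen, and an allene with C8 at its centre and C7 as its methylene end. The other end of the allene holds the methyl group and the swapped group.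

At 1.0 kcal/mol or less a gap counts as too close to call; the kind of energy and the medium stay the same throughout: electronic energy, in the gas phase; either member's barrier starts from the reactant at its lowest located minimum; no structure is optimised anew for either level: the geometries are those of B3LYP-D3(BJ)/def2-SVP.

At M06-2X/def2-TZVP one finds a barrier of 52.9 kcal/mol for the 2-pyridyl member and of 49.4 kcal/mol for the propyl member: the two lie 3.5 kcal/mol apart, and the propyl member has the lower barrier.

For the 2-pyridyl member the barrier at ωB97M-V/def2-TZVP is 52.1 kcal/mol, for the propyl member it is 48.5 kcal/mol: the two lie 3.6 kcal/mol apart, and the propyl member has the lower barrier.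

The barriers move by -0.8 kcal/mol for the 2-pyridyl member and by -0.9 kcal/mol for the propyl member between M06-2X/def2-TZVP and ωB97M-V/def2-TZVP; the propyl member's barrier less the 2-pyridyl member's makes a gap of -3.5 kcal/mol before the change and of -3.6 kcal/mol after, a move of 0.1 kcal/mol.

Across 48 counted pairs of 48 reactions in this class, the sizes of the moves have these medians: 1.0 kcal/mol for a barrier, 0.2 kcal/mol for a gap; for eight of ten gaps the move is 0.3 kcal/mol or less; of the 36 pairs whose gap is called at M06-2X/def2-TZVP, the order is kept at ωB97M-V/def2-TZVP by 34, turned round by none and too close to call for 2; the count holds this pair too.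

With a further pair of the class in view, the gap at ωB97M-V/def2-TZVP is estimated as the gap at M06-2X/def2-TZVP, plus or minus 0.3 kcal/mol in eight cases of ten; against a gap's 0.2 kcal/mol, a barrier's own median move is 1.0 kcal/mol: twice as much or more; none of these numbers says how accurate either level is.

This pair's own move of the gap, 0.1 kcal/mol, lies within the 0.3 kcal/mol of eight in ten; the propyl member has the lower barrier at M06-2X/def2-TZVP and at ωB97M-V/def2-TZVP alike: the order holds.

How often such an estimate holds was counted on some computed cases of the class; for further cases it may hold less often.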